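Look at the groups around the reacting atoms in this step, `C/N=[C:2](O)/[C:6](=[CH:8]/C)[NH2:9]>>C/N=[C:2](\O)[CH:8](C)[C-:6]=[NH2+:9]`. Steps of two public data sets, computed anew, with the same pattern of forming, breaking and order-changing bonds between the same elements make up its class.

The reactant, `C/[CH:8]=[C:6]([NH2:9])/[C:2](O)=N/C`, is an open chain with no ring and no formal charge. C2 carries a hydroxyl group and a double bond to a nitrogen, and that nitrogen carries a methyl group. C2 is joined by a single bond to the neighbouring carbon, C6. C6 carries the amino group, which is N9 with its two hydrogens, and a double bond to C8. C8 carries one hydrogen and one methyl group. Four labelled atoms take part: the three carbons C2, C6 and C8, and the nitrogen N9. The hydroxyl group, the nitrogen double-bonded to C2 and both methyl groups keep their bonds as drawn on both sides.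

C2 travels with its hydroxyl group and its methylated nitrogen from C6 to the next carbon along the chain. C2-C6 breaks and C2-C8 forms in the same step. C6-C8 drops to a single bond, and C6-N9 rises to a double bond. At the saddle point C2, C6 and C8 form a three-membered ring, and C6-N9 lies outside it. Every hydrogen stays on the atom that carried it in the reactant.

In the product, `C/N=[C:2](\O)[CH:8](C)[C-:6]=[NH2+:9]`, C8 has four single bonds: to its hydrogen, its methyl group, C2 and C6. C6 now has two neighbours, C8 and N9, and bears a formal negative charge. N9 keeps its two hydrogens and bears a formal positive charge.

Gas phase, electronic energies, barriers from the minimum at the reactant end of the path; the geometries come from B3LYP-D3(BJ)/def2-SVP.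

66.9 kcal/mol at M06-2X/def2-TZVP, 66.9 kcal/mol at ωB97M-V/def2-TZVP: this step's barrier moves by 0.0 kcal/mol between the two.

For that change the class's median is -0.3 kcal/mol over 116 steps computed alike; eight of ten lie between -1.1 kcal/mol and +0.6 kcal/mol; this step lies inside that span.

Between M06-2X/def2-TZVP and ωB97M-V/def2-TZVP the class's median move is small, -0.3 kcal/mol: on a next step of this class computed alike it is the allowance that counts: 0.9 kcal/mol around the barrier at M06-2X/def2-TZVP with the median added, as in eight of ten or more of these steps.

On this step itself 66.9 kcal/mol with the median added gives 66.6 kcal/mol, 0.3 kcal/mol from the 66.9 kcal/mol at ωB97M-V/def2-TZVP: within that allowance; with nothing added the two barriers lie 0.0 kcal/mol apart; this step is one of the 116 steps counted.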